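`c1ccc(O[C@@H:4]([CH2:6][CH:7]=[CH2:3])[CH:9]=[CH2:8])cc1>>c1ccc(O/[CH:4]=[CH:9]\[CH2:8][CH2:3][CH:7]=[CH2:6])cc1`

`CCC[C@H:4]([CH2:6][CH:7]=[CH2:3])[CH:9]=[CH2:8]>>CCC/[CH:4]=[CH:9]\[CH2:8][CH2:3][CH:7]=[CH2:6]`

The two reactions drawn here belong to one class: read from left to right, each is a Cope rearrangement.

Same core in both, noting it for later: six carbons in a row, C3, C7, C6, C4, C9 and C8, with a double bond at each end of the row. In the phenoxy member and the propyl member alike, C3 and C8 are the terminal carbons, C6 is a methylene linking C7 to C4, and C4 carries one hydrogen. Bond changes, same for both: C3-C8 forms, joining the two terminal carbons, and C6-C4 breaks. C3-C7 drops to a single bond. C9-C8 drops to a single bond. C7-C6 rises to a double bond. C4-C9 rises to a double bond.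

The one group that changes sits on C4, an atom of the bond that breaks, so directly on a reacting atom. The phenoxy member has an oxygen there, joined to a benzene ring; the propyl member has a straight three-carbon chain there.

Products: open chains again. C6 and C7 now form a terminal double bond, C7 is joined through C3 and C8 to C9, and C9 is double-bonded to C4, which still carries its group.

One set of geometries, from the gas phase, serves both media; gaps of 1.0 kcal/mol or less are left uncalled; a barrier means, for both members, the height above the reactant at its lowest located minimum; all barriers here are electronic energies from one level, B3LYP-D3(BJ)/def2-SVP.

In the gas phase the calculation gives 31.3 kcal/mol for the phenoxy member and 32.4 kcal/mol for the propyl member; the phenoxy member's is the lower by 1.1 kcal/mol.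

The phenoxy member comes to a barrier of 31.4 kcal/mol in a conductor-like polarizable continuum model of acetonitrile, the propyl member to one of 32.4 kcal/mol; the gap, 1.0 kcal/mol, is too close to call.

Going from the gas phase to the conductor-like model of acetonitrile, the barrier of the phenoxy member moves by +0.1 kcal/mol, that of the propyl member by 0.0 kcal/mol; the gap, the propyl member's barrier less the phenoxy member's, goes from +1.1 kcal/mol to +1.0 kcal/mol: a move of 0.1 kcal/mol.

Over 249 counted pairs, made of 192 reactions of this class, a barrier's move has a median size of 0.2 kcal/mol, a gap's move one of 0.3 kcal/mol, and eight of ten gaps move by no more than 0.5 kcal/mol; among the 150 pairs with a called gap in the gas phase the order is the same in the conductor-like model of acetonitrile for 144, the other way round for none and too close to call for 6; this pair is one of those counted.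

Should a further pair of this class come up, the gap in the gas phase carries over to the conductor-like model of acetonitrile as it is, within 0.5 kcal/mol in eight cases of ten; a barrier by itself moves by 0.2 kcal/mol in the median, no further than a gap (0.3 kcal/mol); these numbers are on the change of medium alone, not on how true the continuum model is.

This pair's gap moves by 0.1 kcal/mol, within the 0.5 kcal/mol that eight of ten keep; the pair's order, called in the gas phase, comes too close to call in the conductor-like model of acetonitrile.

How often such an estimate holds was counted on some computed cases of the class; for further cases it may hold less often.

B3LYP-D3(BJ)/def2-SVP puts the gas-phase barriers too low: on the same geometries ωB97M-V/def2-TZVP gives 38.4 kcal/mol for the phenoxy member and 38.6 kcal/mol for the propyl member.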